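`Clc1ccc([C:5]([CH:3]=[C:7]=[O:4])=[O:8])cc1.CO[C:9]#[CH:10]>>CO[c:9]1[o:8][c:5](-c2ccc(Cl)cc2)[cH:3][c:7](=[O:4])[cH:10]1`

`Fc1c(F)c(F)c([C:5]([CH:3]=[C:7]=[O:4])=[O:8])c(F)c1F.CO[C:9]#[CH:10]>>CO[c:9]1[o:8][c:5](-c2c(F)c(F)c(F)c(F)c2F)[cH:3][c:7](=[O:4])[cH:10]1`

The two reactions drawn here belong to one class: read from left to right, each is a [4+2] cycloaddition of an alpha-oxoketene with an alkyne to a 4H-pyran-4-one.

The single change between the two structures is the aryl ring on C5. In the 4-chlorophenyl member that ring carries one chlorine, opposite the point where it joins C5. In the pentafluorophenyl member all five free ring positions carry fluorine. Everything else in the drawings is the same, so what comes next covers both members at once.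

The ketene partner is a short chain. C5 bears the aryl ring and is double-bonded to the ketone oxygen O8. C5 is joined to C3, which carries one hydrogen, and C3 is double-bonded to C7, the central ketene carbon, which is double-bonded to O4. The alkyne partner has a methoxy group on C9 and one hydrogen on the end carbon C10.

Two bonds form: O8-C9 and C7-C10. They close a six-membered ring made of O8, C5, C3, C7, C10 and C9. Within that ring, O8-C5 drops to a single bond, C3-C7 drops to a single bond, C5-C3 rises to a double bond, and the triple bond C9-C10 drops to a double bond. No atom leaves.

The changed aryl group sits on C5. That atom forms no new bond of its own, but it is bonded directly to O8, which does.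

Each product is a ring ketone with O4 on C7, the methoxy group on C9 and the member's aryl group on C5.

All barriers here are electronic energies in the gas phase; at 1.0 kcal/mol or less a gap counts as too close to call; a barrier means, for both members, the height above the separated molecules; one set of geometries, from B3LYP-D3(BJ)/def2-SVP, serves both levels.

At M06-2X/def2-TZVP, the 4-chlorophenyl member has a barrier of 9.8 kcal/mol and the pentafluorophenyl member one of 8.1 kcal/mol; the pentafluorophenyl member's is the lower by 1.7 kcal/mol.

At ωB97M-V/def2-TZVP the barrier is 9.5 kcal/mol for the 4-chlorophenyl member and 7.7 kcal/mol for the pentafluorophenyl member; between the two lies a gap of 1.8 kcal/mol, the pentafluorophenyl member being the lower.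

The barriers move by -0.3 kcal/mol for the 4-chlorophenyl member and by -0.4 kcal/mol for the pentafluorophenyl member between M06-2X/def2-TZVP and ωB97M-V/def2-TZVP; the gap, the pentafluorophenyl member's barrier less the 4-chlorophenyl member's, goes from -1.7 kcal/mol to -1.8 kcal/mol: a move of 0.1 kcal/mol.

For the 333 pairs counted in this class, which 229 reactions make up, a barrier's move has a median size of 0.9 kcal/mol, a gap's move one of 0.3 kcal/mol, and eight of ten gaps move by no more than 0.5 kcal/mol; the order that is called at M06-2X/def2-TZVP, in 231 pairs, stands at ωB97M-V/def2-TZVP in 212, is turned round in none and is too close to call in 19; the count holds this pair too.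

Should a further pair of this class come up, what the gap is at M06-2X/def2-TZVP serves as the estimate at ωB97M-V/def2-TZVP, and 0.5 kcal/mol is what eight of ten keep within; a single barrier is another matter: its median move, 0.9 kcal/mol, is at least twice the gap's, 0.3 kcal/mol; the 0.5 kcal/mol comes from the spread of the gaps' moves and holds nothing of the error of either level.

For this pair the gap's move is 0.1 kcal/mol: within the 0.5 kcal/mol of eight in ten; the pentafluorophenyl member has the lower barrier at M06-2X/def2-TZVP and at ωB97M-V/def2-TZVP alike: the order holds.

How often such an estimate holds was counted on some computed cases of the class; for further cases it may hold less often.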